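The bonds to be made and broken stand in the reaction `C[Si](C)(C)O/[CH:4]=[CH:6]/[CH2:5][SiH2:9]C>>C[Si](C)(C)O[C@@H:4]([SiH2:9]C)[CH:6]=[CH2:5]`: Si9-C4 forms and Si9-C5 breaks, and the silicon atom Si9 passes from one end of a three-carbon chain to the other. The reactant is an open-chain molecule in which C5, C6 and C4 stand in a row. C5 is a methylene carbon, joined to Si9 and to C6. Si9 bears one methyl group and two hydrogens. C6 and C4 share a carbon-carbon double bond, and each of the two bears one hydrogen. C5 and the oxygen on C4 are drawn on opposite sides of that double bond. This oxygen carries a trimethylsilyl group and is the one heteroatom attached to the chain apart from Si9. In the same step, C5-C6 rises to a double bond and C6-C4 drops to a single bond. In the product, C5 is the terminal carbon of an alkene, and C4 is a saturated stereocentre that bears Si9, a hydrogen, the oxygen and C6.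

The numbers of 51 reactions of our own computing, each, as drawn, a 1,3-silyl shift of an allylsilane, stand together on a card (a summary in numbers, counted over reactions of one class) of this reaction's class; these reactions all start from an allylsilane with an (E) group at position 3 and one methyl group and two hydrogens on silicon. Electronic energies throughout, at ωB97M-V/def2-TZVP//B3LYP-D3(BJ)/def2-SVP in the gas phase; barriers are measured from the minimum at the reactant end of the path. Half of the card's barriers lie under 47.5 kcal/mol, half over it; the middle eight tenths reach from 43.3 kcal/mol to 50.6 kcal/mol. The card's test on itself: each member is left out in turn and given the median of the others; the mean absolute error is 2.5 kcal/mol, and 53% of the estimates lie within two kcal/mol. Left out in its turn, this reaction is given 47.4 kcal/mol. This reaction's own calculation finds a barrier of 54.9 kcal/mol. Of the card's barriers eight in ten fill a range, and this one lies over its upper end. The estimate came out 7.5 kcal/mol too low, a miss larger than the card's mean error of 2.5 kcal/mol. At the saddle point, the card has Si9-C4 between 2.32 Å and 2.39 Å in eight of ten reactions and estimates 2.36 Å; calculated: 2.32 Å; the card has Si9-C5 between 2.34 Å and 2.46 Å in eight of ten reactions and estimates 2.42 Å; calculated: 2.37 Å.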